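I start with what is drawn. The azide is `CC[N:2]=[N+:9]=[N-:4]`, with an ethyl group on N2. The alkyne in the trifluoromethyl member is `C#CCC(F)(F)F`, and in the oxazol-2-yl member it is `C#CCc1ncco1`. Here is the trifluoromethyl member as a whole: `CC[N:2]=[N+:9]=[N-:4].FC(F)(F)C[C:6]#[CH:5]>>CC[n:2]1[n:9][n:4][cH:5][c:6]1CC(F)(F)F`. Two bonds form, N2-C6 and N4-C5. C5 is the terminal alkyne carbon and carries a hydrogen. C6 is the internal alkyne carbon and carries a methylene. That methylene is where the two members part. One has a trifluoromethyl group on it, and the other has an oxazol-2-yl ring. The change sits on neither reacting atom but on a neighbour of one. The varied group stands one saturated carbon away from the triple bond. The product holds a ring of five atoms. Ethyl stays on N2 and the methylene stays on C6.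

What would a forecaster make of this from the structures alone? The forecaster reasoned that the group could act only through induction across the methylene. The forecaster argued that a mildly electron-poor alkyne should react a little faster than a neutral one. It reasoned that the azide's filled orbital would then find a lower-lying empty orbital on the alkyne. The trifluoromethyl group was thought to be the stronger inductive acceptor of the two. The forecaster expected it to pull density out of the triple bond more effectively than the oxazolyl ring. The forecaster concluded that the trifluoromethyl member should have the lower barrier. It guessed a real gap between the two, damped by the methylene in between.

Now I need energies. The setting, unless another is named: electronic energy, ωB97M-V/def2-TZVP//B3LYP-D3(BJ)/def2-SVP, the gas phase, with a barrier measured from the separated molecules. I take the order of the two members at once: the blind forecast that the trifluoromethyl member would have the lower barrier does not hold: the barrier in electronic energy above the separated molecules at ωB97M-V/def2-TZVP//B3LYP-D3(BJ)/def2-SVP in the gas phase for the trifluoromethyl member, 18.9 kcal/mol, is higher than that for the oxazol-2-yl member, 17.0 kcal/mol. And the size of the gap? The blind forecast of 1.2 kcal/mol for the gap by which the trifluoromethyl member would lie below the other, both barriers taken in electronic energy above the separated molecules at ωB97M-V/def2-TZVP//B3LYP-D3(BJ)/def2-SVP in the gas phase, came out 3.1 kcal/mol too large. Going from the trifluoromethyl group to the oxazol-2-yl ring, the barrier in electronic energy above the separated molecules at ωB97M-V/def2-TZVP//B3LYP-D3(BJ)/def2-SVP in the gas phase of the oxazol-2-yl member lies 1.9 kcal/mol below that of the trifluoromethyl member.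

Now the transition states, one member at a time. Charges are IAO charges and bond orders are Wiberg bond orders in the IAO basis, at B3LYP-D3(BJ)/def2-SVP. C6 is the atom beside the methylene. I ask about N2-C6 and N4-C5 as a pair. I begin with the trifluoromethyl member. N4-C5 and N2-C6 are about equally far along at the transition state of the trifluoromethyl member. I turn to the oxazol-2-yl member. N4-C5 and N2-C6 are about equally far along at the transition state of the oxazol-2-yl member. Where on the path do the two stand? The transition state is early in both members. Then I check the reacting atoms and how evenly the bonds change. The two members are about the same in the mean share of their change in bond order that the two forming bonds have made, the charge on N2, the charge on N4, the charge on C6, the charge on C5 and the synchronicity, all at the transition state. I note that and move on. Where does the step end? The reaction energy in electronic energy between the separate, relaxed molecules of the two sides at ωB97M-V/def2-TZVP//B3LYP-D3(BJ)/def2-SVP in the gas phase for the oxazol-2-yl member, -78.1 kcal/mol, is lower than that for the trifluoromethyl member, -76.1 kcal/mol. One comparison remains for the two barriers. The barrier in electronic energy above the separated molecules at B3LYP-D3(BJ)/def2-SVP in the gas phase for the trifluoromethyl member, 13.3 kcal/mol, is higher than that for the oxazol-2-yl member, 10.2 kcal/mol.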